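In `CS(=O)(=O)[N:9]=[N+:2]=[N-:8].C/[CH:5]=[CH:6]\[N+](=O)[O-]>>CS(=O)(=O)[N:9]1[N:2]=[N:8][C@H:6]([N+](=O)[O-])[C@@H:5]1C` two new bonds have to be made: N9-C5 forms and N8-C6 forms. Nothing is cut apart as drawn, yet C5-C6 drops to a single bond, and N9-N2 drops to a single bond. C6 carries the nitro group, C5 carries the methyl group, and N9 carries the methylsulfonyl group. A ring of five atoms closes through N9, N2, N8, C6 and C5. As drawn, from left to right, this step is a 1,3-dipolar cycloaddition of an azide to an alkene.

Several matters remain open about this one saddle point. How high is it? From where does the count begin, and how far apart do the possible starting points lie? How far does the number move with the level of theory, and how far with the medium?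

Unless the sentence names something else, read every energy as electronic energy at ωB97M-V/def2-TZVP on geometries from B3LYP-D3(BJ)/def2-SVP in the gas phase and every barrier as measured from the separated molecules. On that convention the calculation finds a barrier that comes to 19.0 kcal/mol in electronic energy above the separated molecules at ωB97M-V/def2-TZVP//B3LYP-D3(BJ)/def2-SVP in the gas phase. The two partners also form a complex, and the count can begin there. From that second starting point, the same saddle point carries a barrier that comes to 27.0 kcal/mol in electronic energy above the complex of the two partners at ωB97M-V/def2-TZVP//B3LYP-D3(BJ)/def2-SVP in the gas phase.

The distance between the two zeros can also be read on the level used for the geometries. Counted from the complex of the two partners the barrier in electronic energy at B3LYP-D3(BJ)/def2-SVP in the gas phase is 12.2 kcal/mol higher than counted from the separated molecules. The depth of the complex is no sharp number here: in a double-zeta basis close partners borrow each other's basis functions, and that lowers both the complex and the transition state by a few kcal/mol against the separated molecules.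

Keeping those geometries, the next question is what other levels make of them. The barrier in electronic energy above the separated molecules in the gas phase, always with the saddle point and the minima on both sides as optimised at B3LYP-D3(BJ)/def2-SVP, comes to 12.1 kcal/mol at B3LYP-D3(BJ)/def2-SVP, 16.2 kcal/mol at M06-2X/6-31G(d), 12.1 kcal/mol at PBE0-D3(BJ)/def2-SVP and 19.0 kcal/mol at ωB97M-V/def2-TZVP. Each shift is counted against the geometries' own level. In one comparison, from B3LYP-D3(BJ)/def2-SVP to M06-2X/6-31G(d)//B3LYP-D3(BJ)/def2-SVP the barrier, counted from the separated molecules, rises by 4.1 kcal/mol; both barriers are in electronic energy in the gas phase. In the other, from B3LYP-D3(BJ)/def2-SVP to PBE0-D3(BJ)/def2-SVP//B3LYP-D3(BJ)/def2-SVP the barrier, counted from the separated molecules, moves by 0.0 kcal/mol: the two values count as about the same; both barriers are in electronic energy in the gas phase.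

Last comes the medium, where each solvent enters through two continuum models. In the calculation with one solvent, the barrier, counted from the separated molecules, rises by 2.8 kcal/mol on the way from the gas phase into a conductor-like polarizable continuum model of acetonitrile, at B3LYP-D3(BJ)/def2-SVP, in electronic energy, and the barrier, counted from the separated molecules, rises by 1.1 kcal/mol on the way from the gas phase into the SMD (solvation model based on density) continuum model of acetonitrile, at B3LYP-D3(BJ)/def2-SVP, in electronic energy. With the other solvent, the barrier, counted from the separated molecules, rises by 1.6 kcal/mol on the way from the gas phase into a conductor-like polarizable continuum model of toluene, at B3LYP-D3(BJ)/def2-SVP, in electronic energy, and the barrier, counted from the separated molecules, moves by 0.5 kcal/mol on the way from the gas phase into the SMD (solvation model based on density) continuum model of toluene, at B3LYP-D3(BJ)/def2-SVP, in electronic energy: the two values count as about the same.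

Where does the step end, then? The step shows a reaction energy that comes to -12.8 kcal/mol in electronic energy between the minima at the two ends of the path at B3LYP-D3(BJ)/def2-SVP in the gas phase. The step ends with a reaction energy that comes to -19.5 kcal/mol in electronic energy between the minima at the two ends of the path at ωB97M-V/def2-TZVP//B3LYP-D3(BJ)/def2-SVP in the gas phase.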